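`C[N+:2](C)([C@@H:8](CCCC#N)[CH3:4])[O-:1]`

Note to self, start with the drawing: `C[C@H:8]([CH2:3]CCC#N)[N+:2](C)(C)[O-:1]`. C8 carries a hydrogen, a methyl group, N2 and a chain. N2 has two methyl groups of its own and O1, with the formal plus on N2 and the formal minus on O1. The chain begins at C3, a methylene carbon carrying H3, and continues through two methylene groups to a cyano group. The methyl carbon on C8 goes by C4 in the labels of the methyl path, `C[N+:2](C)([C@@H:8](CCCC#N)[CH3:4])[O-:1]`, where H4 is the hydrogen in play. Same molecule, other labels. Both neighbours of C8 hold hydrogens that O1 can take, and that is the fork.

The methylene hydrogen E-alkene path is `C[C@H:8]([CH2:3]CCC#N)[N+:2](C)(C)[O-:1]>>C/[CH:8]=[CH:3]/CCC#N.C[N:2](C)[OH:1]`. Here H3-O1 forms, H3-C3 and C8-N2 break, and C3-C8 rises to a double bond. The products are `C/C=C/CCC#N` and `CN(C)O`. The methyl hydrogen path is `C[N+:2](C)([C@@H:8](CCCC#N)[CH3:4])[O-:1]>>N#CCCC[CH:8]=[CH2:4].C[N:2](C)[OH:1]`. There H4-O1 forms, H4-C4 and C8-N2 break, and C4-C8 rises to a double bond. The products are the terminal alkene `C=CCCCC#N` and again `CN(C)O`. The methylene hydrogen Z-alkene path is `C[C@H:8]([CH2:3]CCC#N)[N+:2](C)(C)[O-:1]>>C/[CH:8]=[CH:3]\CCC#N.C[N:2](C)[OH:1]`, with the bonds of the E-alkene path and a different alkene, `C/C=C\CCC#N`. Each of the three is one reaction step.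

From these structures the forecaster reasoned that a hydrogen taken from C3 would build a disubstituted double bond. The forecaster reasoned that alkyl groups on both ends would donate into the forming pi system and lower the transition state relative to a terminal alkene. In the E arrangement the methyl group on C8 and the chain on C3 should point away from each other, and the forecaster expected that this path would have the lowest barrier. The forecaster expected that the methyl hydrogen path would lack that donation but stay relaxed, and the forecaster judged that this path would come second. The forecaster reasoned that the Z path would have to hold the methyl group and the chain eclipsed on one side of the forming double bond. The forecaster judged that this penalty would outweigh the alkyl donation and give the Z path the highest barrier.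

Now the energies. Here the level is ωB97M-V/def2-TZVP//B3LYP-D3(BJ)/def2-SVP in the gas phase, energies are told in electronic energy and a barrier is measured from the reactant at its lowest located minimum, save where something else is named. The blind forecast that the barriers would rise in the order the methylene hydrogen E-alkene path, the methyl hydrogen path and the methylene hydrogen Z-alkene path stays open: the calculation does not settle it: in rising order of the barrier in electronic energy above the reactant at its lowest located minimum at ωB97M-V/def2-TZVP//B3LYP-D3(BJ)/def2-SVP in the gas phase: the methyl hydrogen path, 26.6 kcal/mol, and the methylene hydrogen E-alkene path, 27.1 kcal/mol, and the methylene hydrogen Z-alkene path, 27.1 kcal/mol, about the same.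

Pair by pair, the barrier in electronic energy above the reactant at its lowest located minimum at ωB97M-V/def2-TZVP//B3LYP-D3(BJ)/def2-SVP in the gas phase of the methylene hydrogen E-alkene path and that of the methyl hydrogen path lie 0.5 kcal/mol apart, which counts as about the same. For the Z-alkene path, the barrier in electronic energy above the reactant at its lowest located minimum at ωB97M-V/def2-TZVP//B3LYP-D3(BJ)/def2-SVP in the gas phase of the methylene hydrogen Z-alkene path and that of the methyl hydrogen path lie 0.5 kcal/mol apart, which counts as about the same. The methyl hydrogen path and the methylene hydrogen Z-alkene path lie too close to name a winner. Across the three paths the calculation has a range of 0.5 kcal/mol between the lowest and the highest value of the barrier in electronic energy above the reactant at its lowest located minimum at ωB97M-V/def2-TZVP//B3LYP-D3(BJ)/def2-SVP in the gas phase in the series.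

What do the three transition states look like? Bond orders are Wiberg bond orders in the IAO basis and charges are IAO charges, at B3LYP-D3(BJ)/def2-SVP. The transition state is central in all three paths. On bond progress, on average the three forming and breaking bonds stand at 51% of their change in bond order at the transition state of the methylene hydrogen E-alkene path, and the E-alkene path shows a synchronicity of 0.94 at the transition state of the methylene hydrogen E-alkene path. For the methyl path, on average the three forming and breaking bonds stand at 51% of their change in bond order at the transition state of the methyl hydrogen path, with a synchronicity of 0.95 at the transition state of the methyl hydrogen path. For the Z-alkene path, on average the three forming and breaking bonds stand at 51% of their change in bond order at the transition state of the methylene hydrogen Z-alkene path, with a synchronicity of 0.97 at the transition state of the methylene hydrogen Z-alkene path.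

Inside the hydrogen transfer, at the transition state of the methylene hydrogen E-alkene path, H3-C3 and H3-O1 are about equally far along, and H4-C4 and H4-O1 are about equally far along at the transition state of the methyl hydrogen path. C8-N2 gets its own comparison on the Z-alkene path: at the transition state of the methylene hydrogen Z-alkene path, C8-N2 and H3-O1 are about equally far along, and C8-N2 and H3-C3 are about equally far along at the transition state of the methylene hydrogen Z-alkene path.

Now the charges, at the carbon that gives up its hydrogen and at the oxygen that takes it. The E-alkene path has C3 with a charge of -0.29 e at the transition state of the methylene hydrogen E-alkene path and O1 with a charge of -0.50 e. The Z-alkene path has C3 with a charge of -0.31 e at the transition state of the methylene hydrogen Z-alkene path and O1 with a charge of -0.51 e. The methyl hydrogen path has C4 with a charge of -0.45 e at the transition state of the methyl hydrogen path and O1 with a charge of -0.49 e.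

For the products of the three paths, in rising order of the reaction energy in electronic energy between the separate, relaxed molecules of the two sides at ωB97M-V/def2-TZVP//B3LYP-D3(BJ)/def2-SVP in the gas phase: the methylene hydrogen E-alkene path, 5.8 kcal/mol, and the methylene hydrogen Z-alkene path, 6.7 kcal/mol, about the same; the methyl hydrogen path, 7.9 kcal/mol.

Last check on the barriers, one path at a time: the calculation also has a barrier of 16.9 kcal/mol in electronic energy above the reactant at its lowest located minimum at B3LYP-D3(BJ)/def2-SVP in the gas phase on the methylene hydrogen E-alkene path. Next comes a barrier of 17.4 kcal/mol in electronic energy above the reactant at its lowest located minimum at B3LYP-D3(BJ)/def2-SVP in the gas phase on the methyl hydrogen path. Then comes a barrier of 16.2 kcal/mol in electronic energy above the reactant at its lowest located minimum at B3LYP-D3(BJ)/def2-SVP in the gas phase on the methylene hydrogen Z-alkene path.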